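`Fc1cccc([C@:3]23O[C@H:8]([CH:9]=[CH:4]2)[C:7](C(F)(F)F)=[C:1]3C(F)(F)F)c1`

Look for C3-C4 and C8-C9 in the reaction as drawn: `Fc1cccc([C@:3]23O[C@H:8]([CH:9]=[CH:4]2)[C:7](C(F)(F)F)=[C:1]3C(F)(F)F)c1>>Fc1cccc(-[c:3]2o[cH:8][c:7](C(F)(F)F)[c:1]2C(F)(F)F)c1.[CH:4]#[CH:9]`. As drawn, from left to right, this step is a retro-Diels-Alder loss of an alkyne from a 7-oxanorbornadiene to a furan.

What is the starting molecule? It is a bicycle with C3 and C8 as its two bridgeheads, and three links join them: a single oxygen atom, a two-carbon link through C4 and C9, and a two-carbon link through C1 and C7. Each of the two-carbon links is a carbon-carbon double bond. Count the rings as drawn: C3, C4, C9, C8, C7 and C1 make a six-membered carbon ring, and the oxygen spans it between C3 and C8, which closes two five-membered rings.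

What does each reacting atom carry? C3 has four neighbours: the oxygen, C4, C1 and a fluorophenyl group with its fluorine meta to the point of attachment. C8 has the oxygen, C9, C7 and a hydrogen. C1 and C7 each carry a trifluoromethyl group, and C4 and C9 each carry one hydrogen.

Which bonds must go? C3-C4 and C8-C9 break in the same step, and these two single bonds are all that ties the C4 and C9 pair to the rest of the molecule. What has to be made? No new connection between atoms appears, and every other change is one of order between atoms already bonded. C9-C4 rises to a triple bond, and those two carbons, each with its hydrogen, are the alkyne `C#C`. In the other fragment, C3-C1 and C7-C8 each rise to a double bond, and C1-C7 drops to a single bond. The new ring is the five-membered furan `Fc1cccc(-[c:3]2o[cH:8][c:7](C(F)(F)F)[c:1]2C(F)(F)F)c1`, closed by the oxygen, with the fluorophenyl group on C3, trifluoromethyl groups on C1 and C7, and a hydrogen on C8.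

In this class one molecule passes through the saddle point; level, geometries and harmonic frequencies: B3LYP-D3(BJ)/def2-SVP, gas phase; both barriers count from the reactant at its lowest located minimum. Zero-point energy is what a molecule's vibrations keep at absolute zero; a barrier takes in its change from starting point to saddle point. A correction of -2.9 kcal/mol leads from 34.0 kcal/mol in electronic energy to 31.1 kcal/mol with zero-point energy. Over 196 counted reactions of the class: a median of -2.9 kcal/mol, -3.4 kcal/mol to -2.3 kcal/mol for four in five. Taking 2.9 kcal/mol off the electronic barrier of each of these reactions gave the one with zero-point energy to within 0.6 kcal/mol in at least four cases in five: the margin to keep. Here: 31.1 kcal/mol with the median correction, 31.1 kcal/mol by the calculation: 0.0 kcal/mol apart, inside the margin.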